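The 4-cyanophenyl member: `N#Cc1ccc(/[N:3]=[CH:9]/[O:6][c:4]2ccccc2)cc1>>N#Cc1ccc([N:3]([CH:9]=[O:6])[c:4]2ccccc2)cc1`. The 2-fluorophenyl member: `Fc1ccccc1/[N:3]=[CH:9]/[O:6][c:4]1ccccc1>>Fc1ccccc1[N:3]([CH:9]=[O:6])[c:4]1ccccc1`.

Taken from left to right as drawn, the one reaction is a Chapman rearrangement and so is the other.

What stays the same in both: each reaction has one molecule on the left-hand side and one on the right-hand side, the two are isomers, and the labelled core of N3, C9, O6 and C4 is identical in the 4-cyanophenyl member and the 2-fluorophenyl member. Left-hand side: N3 is double-bonded to C9, C9 carries one hydrogen and a single bond to O6, and O6 is bonded to C4, a carbon of an unsubstituted phenyl ring. N3 has one other substituent there, an aryl ring. Right-hand side: N3 carries three carbon substituents, namely that aryl ring, the phenyl ring through C4, and C9, which is now a carbonyl carbon.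

Bonds, once for both members: C4-N3 forms, a new bond on the right-hand side. C4-O6 breaks. C9-N3 drops to a single bond, and O6-C9 rises to a double bond.

The one group that changes between members is the aryl ring on N3: 4-cyanophenyl in the 4-cyanophenyl member, 2-fluorophenyl in the 2-fluorophenyl member. On both sides of each reaction it sits directly on N3, an atom whose bonds change. Within that ring, the cyano group is para to the carbon bonded to N3, and the fluorine is ortho to it.

Reactants and products keep their gas-phase structures, and the solvent model is applied to these in a single-point calculation; a difference of 1.0 kcal/mol or less is too close to call; above that, the lower reaction energy is the more negative or less positive one; what is compared throughout is the electronic reaction energy at B3LYP-D3(BJ)/def2-SVP; both reaction energies are defined alike: the difference between the reactant and the product, each at its lowest located minimum, with the left-hand side subtracted.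

In the gas phase, -17.6 kcal/mol is computed as the reaction energy of the 4-cyanophenyl member, -17.3 kcal/mol as that of the 2-fluorophenyl member; with a difference of 0.3 kcal/mol no lower member is named.

The reaction energies in a conductor-like polarizable continuum model of acetonitrile are -18.3 kcal/mol (the 4-cyanophenyl member) and -19.4 kcal/mol (the 2-fluorophenyl member); the two differ by 1.1 kcal/mol, with the 2-fluorophenyl member the lower.

On paper, the 2-fluorophenyl member's reaction forwards and the 4-cyanophenyl member's backwards add up to an exchange, whose energy is the 2-fluorophenyl member's reaction energy less the 4-cyanophenyl member's.

From the gas phase to the conductor-like model of acetonitrile, -0.7 kcal/mol is the shift of the 4-cyanophenyl member's reaction energy and -2.1 kcal/mol that of the 2-fluorophenyl member's; the difference was +0.3 kcal/mol and becomes -1.1 kcal/mol: a change of 1.4 kcal/mol.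

Within the class (178 counted pairs from 132 reactions), a pair's difference changes by a median of 0.3 kcal/mol, against 1.3 kcal/mol for a reaction energy alone, both as sizes; in eight pairs out of ten the change is 0.9 kcal/mol or less; a lower member can be named in the gas phase in 67 pairs: in the conductor-like model of acetonitrile the same member is lower in 47, the other in 1, and the call is too close in 19; this pair was itself counted.

Given a further pair from this class, take the difference in the conductor-like model of acetonitrile to be its value in the gas phase: within 0.9 kcal/mol of that value eight times out of ten; the lower member stays the lower in 47 of 67 pairs that can be ranked; single reaction energies are shifted at least twice as much, 1.3 kcal/mol against 0.3 kcal/mol in the median; the 0.9 kcal/mol reflects how the differences scatter, not how accurate the continuum model is.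

This pair's own difference changes by 1.4 kcal/mol between the two settings, outside the rule's 0.9 kcal/mol; the call is too close in the gas phase; in the conductor-like model of acetonitrile the lower reaction energy belongs to the 2-fluorophenyl member.

How often such an estimate holds was counted on some computed cases of the class; for further cases it may hold less often.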